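The bonds to be made and cut back carry their atom labels in the drawn reaction, `COC(=O)C[N+:3](=[CH2:5])[O-:1].C/[CH:4]=[CH:2]/C=O>>COC(=O)C[N:3]1[CH2:5][C@@H:2](C=O)[C@H:4](C)[O:1]1`. The step drawn here, read from left to right, is a 1,3-dipolar cycloaddition of a nitrone to an alkene.

Two bonds have to be made, C5-C2 and O1-C4, and each joins one molecule to the other. C5-N3 drops to a single bond, and C2-C4 drops to a single bond. N3-O1 is drawn as a single line on both sides of the arrow.

The nitrone is `COC(=O)C[N+:3](=[CH2:5])[O-:1]`. Its N3 carries the formal positive charge and has three neighbours: O1, which carries the formal negative charge; C5, a bare methylene end tied to N3 by the double bond; and a methylene group that leads on to a methyl ester. None of the bonds in that ester arm changes. The alkene is `C/[CH:4]=[CH:2]/C=O`, an aldehyde with a trans double bond between C2 and C4. C2 carries one hydrogen and the formyl group, and C4 carries one hydrogen and the methyl group. As drawn, the oxygen end of the nitrone meets the carbon bearing the methyl group, and the methylene end C5 meets the carbon bearing the formyl group.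

The product, `COC(=O)C[N:3]1[CH2:5][C@@H:2](C=O)[C@H:4](C)[O:1]1`, holds a new five-membered ring of N3, C5, C2, C4 and O1, with no formal charge left on N3 or O1. Each of the carbons C2 and C4 is now a stereocentre as drawn, and the ester arm hangs on the ring nitrogen N3.

Electronic energies in the gas phase, barriers from the complex of the two partners; both levels on geometries from B3LYP-D3(BJ)/def2-SVP. This step's numbers are for its endo transition state. From the separated molecules this step's barrier at B3LYP-D3(BJ)/def2-SVP reads 0.7 kcal/mol; they first bind to a complex 11.1 kcal/mol below them, and from that complex the barriers here are counted. The depth of the complex is no sharp number here: in a double-zeta basis close partners borrow each other's basis functions, and that lowers both the complex and the transition state by a few kcal/mol against the separated molecules. This step's barrier is 11.8 kcal/mol at B3LYP-D3(BJ)/def2-SVP and 14.4 kcal/mol at ωB97M-V/def2-TZVP: it moves by +2.6 kcal/mol. The class's own record, 386 steps computed alike: a median move of +2.8 kcal/mol, eight of ten from +1.4 kcal/mol to +4.1 kcal/mol: this step lies inside that span. Add the class's median to a barrier at B3LYP-D3(BJ)/def2-SVP: in eight of ten or more of these steps the sum lay within 1.4 kcal/mol of the barrier at ωB97M-V/def2-TZVP; on a next step of the class allow for as much. On this step itself 11.8 kcal/mol with the median added gives 14.6 kcal/mol, 0.2 kcal/mol from the 14.4 kcal/mol at ωB97M-V/def2-TZVP: within that allowance; without the median added the miss is 2.6 kcal/mol; this step is itself among the 386 steps counted.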